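In `CC[C:9]#[N+:8][N-:6]C.C[C:1](C1CC1)=[CH2:4]>>CC[C:9]1=[N:8][N:6](C)[C@@:1](C)(C2CC2)[CH2:4]1`, the molecule on the left carries an ethyl group on C9 and a methyl group on N6, with a formal positive charge on the central N8 and a formal negative charge on N6. The alkene on the right has a methylene end at C4, while C1 bears a methyl group and a cyclopropyl group. As drawn, from left to right, this step is a 1,3-dipolar cycloaddition of a nitrile imine to an alkene. Two bonds form, C9-C4 and N6-C1, while C4-C1 drops to a single bond and C9-N8 drops from a triple to a double bond. The product holds a five-membered ring in which C1 keeps its methyl and cyclopropyl groups and C9 keeps its ethyl group.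

How high is the barrier of this step? How far does that number move when the same geometries are evaluated at other levels? And where does the step end? Unless something else is named, barriers are counted from the separated molecules and given in electronic energy, in the gas phase, at ωB97M-V/def2-TZVP//B3LYP-D3(BJ)/def2-SVP. The calculation gives the step a barrier of 6.1 kcal/mol above the separated molecules, in electronic energy at ωB97M-V/def2-TZVP//B3LYP-D3(BJ)/def2-SVP in the gas phase.

One saddle point can carry several such numbers, each tied to its level. With the saddle point and the minima on both sides kept as optimised at B3LYP-D3(BJ)/def2-SVP, the barrier in electronic energy above the separated molecules in the gas phase comes to 2.1 kcal/mol at B3LYP-D3(BJ)/def2-SVP, 5.2 kcal/mol at B3LYP-D3(BJ)/def2-TZVP, 5.7 kcal/mol at M06-2X/6-311+G(d,p), 4.8 kcal/mol at ωB97X-D/def2-SVP and 6.1 kcal/mol at ωB97M-V/def2-TZVP. How far does each level stand from the one that produced the geometries? The first comparison keeps the functional and changes the basis set. With B3LYP-D3(BJ)/def2-SVP as the reference, B3LYP-D3(BJ)/def2-TZVP//B3LYP-D3(BJ)/def2-SVP gives a barrier, counted from the separated molecules, that is 3.1 kcal/mol higher, in electronic energy in the gas phase. The second comparison changes both the functional and the basis set. With B3LYP-D3(BJ)/def2-SVP as the reference, M06-2X/6-311+G(d,p)//B3LYP-D3(BJ)/def2-SVP gives a barrier, counted from the separated molecules, that is 3.6 kcal/mol higher, in electronic energy in the gas phase. The third keeps the basis set and changes the functional. With B3LYP-D3(BJ)/def2-SVP as the reference, ωB97X-D/def2-SVP//B3LYP-D3(BJ)/def2-SVP gives a barrier, counted from the separated molecules, that is 2.7 kcal/mol higher, in electronic energy in the gas phase.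

There remains the far end of the path, the five-membered ring. The step has a reaction energy that comes to -59.3 kcal/mol between the minima at the two ends of the path, in electronic energy at B3LYP-D3(BJ)/def2-SVP in the gas phase. The same path has a reaction energy that comes to -66.1 kcal/mol between the minima at the two ends of the path, in electronic energy at ωB97M-V/def2-TZVP//B3LYP-D3(BJ)/def2-SVP in the gas phase.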